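Start with the drawing, and with what sits on and beside the reacting atoms: `C[C:1](=O)[C@@:2]1(C)[CH:4]=[CH:6][C:7](c2ccc(Cl)cc2)=[CH:3]1>>C[C:1](=O)[C@H:3]1[C:2](C)=[CH:4][CH:6]=[C:7]1c1ccc(Cl)cc1`. The step drawn here, read from left to right, is a [1,5]-sigmatropic shift of an acyl group around a cyclopentadiene ring.

What do you see at C2 on the left? This ring carbon has four bonds to carbon and no hydrogen: one to a methyl group, one to the carbonyl carbon C1 of the acetyl group, and one to each of its ring neighbours, C3 and C4. And C1? It bears a doubly bonded oxygen, a methyl group of its own, and the bond to C2. Now go round the ring, which has five carbons as drawn. C4 and C6 each bear one hydrogen and share a double bond. C7 carries the para-chlorophenyl group and shares the other ring double bond with C3. C3 bears one hydrogen and closes the ring through its single bond to C2. The drawn stereocentre of this molecule is C2.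

Which bonds have to change? C1-C2 breaks and C1-C3 forms. The ring bonds change as well. C3-C7 drops to a single bond, and so does C6-C4. C2-C4 rises to a double bond, and C7-C6 rises to a double bond too.

What is new in the product, `C[C:1](=O)[C@H:3]1[C:2](C)=[CH:4][CH:6]=[C:7]1c1ccc(Cl)cc1`? C3 now bears the acetyl group beside its hydrogen and is the drawn stereocentre, with single bonds to C2 and C7. C2 bears its methyl group on a ring double bond, and C7 bears the para-chlorophenyl group on the other.

Geometries from B3LYP-D3(BJ)/def2-SVP; on them electronic energies in the gas phase, barriers from the reactant at its lowest located minimum. This step's barrier is 17.7 kcal/mol at B3LYP/def2-SVP and 17.6 kcal/mol at B3LYP-D3(BJ)/def2-SVP: it moves by -0.1 kcal/mol. For that change the class's median is +0.3 kcal/mol over 60 steps computed alike; eight of ten lie between -0.4 kcal/mol and +1.2 kcal/mol; this step lies inside that span. Between B3LYP/def2-SVP and B3LYP-D3(BJ)/def2-SVP the class's median move is small, +0.3 kcal/mol: on a next step of this class computed alike it is the allowance that counts: 0.9 kcal/mol around the barrier at B3LYP/def2-SVP with the median added, as in eight of ten or more of these steps. Tried on this step: 18.0 kcal/mol expected, 17.6 kcal/mol found at B3LYP-D3(BJ)/def2-SVP: off by 0.4 kcal/mol, inside the allowance.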